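Which bonds have to be made and broken in `C[C@H:5](c1ccc(Cl)cc1)/[CH:3]=[CH:4]\[CH:6]=[CH2:1]>>C/[C:5](c1ccc(Cl)cc1)=[CH:3]/[CH:4]=[CH:6]\[CH3:1]`? H5-C1 has to form and H5-C5 has to break. Now read the left-hand structure with me, atom by atom. C5 is a stereocentre: it carries H5, a methyl group, a para-chlorophenyl ring and C3. From C5 the chain runs on through C3, C4 and C6 to C1. You count five carbons in a row, with double bonds between C3 and C4 and between C6 and C1, so the reactant is a conjugated diene attached to C5. C1 is the methylene end of that diene. Where does H5 go? It leaves the carbon at one end of the row of five and lands on the carbon at the other end.

What happens to the double bonds? C5-C3 rises to a double bond. C3-C4 drops to a single bond. C4-C6 rises to a double bond. C6-C1 drops to a single bond. You still have a diene on the right, now with its double bonds between C5 and C3 and between C4 and C6. C1 ends as a methyl group with the former H5 as one of its three hydrogens. C5 ends with no hydrogen, bearing its methyl group and its ring on a double bond, so it is no longer a stereocentre. As drawn, C5 and C6 stand cis on the double bond of the reactant between C3 and C4, and C3 and C1 stand cis on the new double bond between C4 and C6. And the ring? Its atoms and the chlorine carry no labels, and its bonds are the same on both sides of the arrow. All six bond changes belong to this one step. How high is the pass?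

Each number in a solvent rests on single points at the gas-phase geometries, in electronic energy at B3LYP-D3(BJ)/def2-SVP, and is set against the gas phase; the barrier is counted from the minimum at the reactant end of the path; up to 0.5 kcal/mol counts as about the same. For the shift of H5 from C5 to C1 the calculation finds a barrier of 30.8 kcal/mol in the gas phase. In acetonitrile the conductor-like model raises the barrier by 0.4 kcal/mol and SMD raises it by 0.3 kcal/mol: both count as about the same as in the gas phase. H5 is bonded to C5 on the left of the arrow and to C1 on the right. In toluene the conductor-like model raises the barrier by 0.2 kcal/mol and SMD leaves it unchanged to the tenth of a kcal/mol: both count as about the same as in the gas phase. In the conductor-like model the barrier comes out about the same in acetonitrile and in toluene: 0.2 kcal/mol apart. By charge is meant the IAO charge. The named atoms are, as drawn, the chain carbons C5, C3, C4, C6 and C1 and the hydrogen H5, and the bonds that change at them are H5-C1, H5-C5, C5-C3, C3-C4, C4-C6 and C6-C1. The named atoms bear about as much charge, whatever its sign, at the transition state as at the reactant end of the path. Of every 100 steps computed alike whose named atoms bear about as much charge, signs aside, at the transition state, acetonitrile in the conductor-like model lowers the barrier in 51, leaves it about the same in 33 and raises it in 16: this step is one of the 33 with about the same barrier; in SMD acetonitrile leaves this step's barrier about the same.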